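Trust nothing but the drawing, and begin with it. The reaction as drawn is `C[C:4]#[N+:1][N-:3]c1ccccc1.[CH2:9]=[O:7]>>C[C:4]1=[N:1][N:3](c2ccccc2)[CH2:9][O:7]1`. On the left, C4 carries a methyl group and is joined to N1 by a triple bond. N1 bears a formal positive charge and N3 a formal negative charge, and N3 carries the phenyl ring. N1 sits between C4 and N3 and forms no new bond of its own in the drawing. The other partner, `[CH2:9]=[O:7]`, has two hydrogens on C9, and O7 is joined only to C9, by a double bond.

The step drawn here, read from left to right, is a 1,3-dipolar cycloaddition of a nitrile imine to a carbonyl group.

The drawing asks for two new bonds, C4-O7 and N3-C9. O7-C9 drops to a single bond. C4-N1 stands as a double bond on the right, and the formal charges are gone there. C9 stays joined to O7, and N1 stays joined to N3. The drawn product holds a ring of five atoms. The methyl group stays on C4, the phenyl ring on N3.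

A drawing is silent on energy, and a sceptic fixes the terms at once. Here energies are given in electronic energy at B3LYP-D3(BJ)/def2-SVP in the gas phase and a barrier is counted from the complex of the two partners, unless something else is named. For the bonds, the bond orders are of Wiberg's kind, in the IAO basis.

Take the pairs that must end up bonded, C4 with O7 and N3 with C9. What separates each pair near the start of the stretch, and at what energy? 3% of the way along the stretch of the path in which the bonds change, the electronic energy at B3LYP-D3(BJ)/def2-SVP in the gas phase lies 2.4 kcal/mol above the complex of the two partners; C4-O7 measures 2.61 Å (bond order 0.04), N3-C9 measures 2.44 Å (0.12).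

Does any barrier stand on this path, and how high is it? The climb comes out as a barrier of 5.6 kcal/mol at B3LYP-D3(BJ)/def2-SVP in the gas phase, in electronic energy, above the complex of the two partners. The check on that number is a barrier of 5.5 kcal/mol at ωB97M-V/def2-TZVP//B3LYP-D3(BJ)/def2-SVP in the gas phase, in electronic energy, above the complex of the two partners.

Where on the stretch does the saddle point sit? The transition state comes at 40% of the stretch of the path in which the bonds change. How far, by bond order, have the two forming bonds come there? The two forming bonds have made 24% of their change in bond order at the transition state, on average: by that measure (under 40% early, over 60% late) it is early; where it lies on the way, in per cent of the stretch, is another measure. The path has a single stage.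

What lengths and bond orders do C4-O7 and N3-C9 show where the stretch stops? 100% of the way along the stretch of the path in which the bonds change, the electronic energy at B3LYP-D3(BJ)/def2-SVP in the gas phase lies 40.4 kcal/mol below the complex of the two partners; C4-O7 measures 1.42 Å (bond order 0.99), N3-C9 measures 1.57 Å (0.92). Yet at 100% of that stretch the path is not yet at its end: the energy there lies 8.7 kcal/mol above the minimum at the product end of the path. The calculation gives a reaction energy of -49.1 kcal/mol at B3LYP-D3(BJ)/def2-SVP in the gas phase, in electronic energy, between the minima at the two ends of the path.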